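The forecaster thought at once of two ketenes closing a four-membered lactone ring. As drawn, from left to right, this step is a [2+2] cycloaddition of two ketenes to a 4-alkylidene beta-lactone (the diketene type). Partner A is `[O:2]=[C:3]=CCl`, which bears O2 and C3, and partner B is `CO[C:7](C)=[C:5]=O`, which bears C5 and C7.

I read the structures now. C7 carries the methoxy group and a methyl group. It is joined to C5, the central carbon of partner B. C3 is the central carbon of partner A, and O2 sits on it. The chlorine stands on the carbon next to C3. The new bonds are C7-C3 and C5-O2. C7-C5 drops to a single bond. C3-O2 drops to a single bond.

The forecaster reasoned, probably mistakenly, that the methoxy group would push electron density onto C7; such a group donates toward the far carbon, here C5. It reasoned from this that C7 should be the nucleophilic end, though it is the ketene's own polarisation, not the methoxy group, that makes it so. The forecaster argued that the chlorine would leave C3 electron poor and strongly electrophilic. It concluded that C7-C3 should lead and that C5-O2 should trail at a long distance. The forecaster pictured a nucleophilic attack of C7 on C3, with O2 closing the ring on the way to the product. It reasoned that two cumulenes must bend out of line, and that a ring must be built at a cost. It expected the match of the two ends to lower that cost relative to an unsubstituted pair. The forecaster concluded that the transition state should be early. It reasoned that C5-O2 would still be long at that point, and that the ketene units would be only partly bent.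

I have the forecast. I turn to the calculation, one question at a time.

Which orbitals face each other? Partner B offers the HOMO of partner B at -5.9 eV at B3LYP-D3(BJ)/def2-SVP. Partner A offers the LUMO of partner A at -2.2 eV at B3LYP-D3(BJ)/def2-SVP. The reverse pairing uses the HOMO of partner A at -6.6 eV at B3LYP-D3(BJ)/def2-SVP and the LUMO of partner B at -1.3 eV at B3LYP-D3(BJ)/def2-SVP. The gap from the HOMO of partner B to the LUMO of partner A at B3LYP-D3(BJ)/def2-SVP, 3.7 eV, is smaller than the gap from the HOMO of partner A to the LUMO of partner B at B3LYP-D3(BJ)/def2-SVP, 5.2 eV.

What about the energies? I fix the convention now. Unless something else is named, an energy here is an enthalpy at PBE0-D3(BJ)/def2-TZVP on geometries from B3LYP-D3(BJ)/def2-SVP in the gas phase, and a barrier is counted from the separated molecules. I start with the two ends of the step. The ring closure has a -44.9 kcal/mol reaction energy in enthalpy between the separate, relaxed molecules of the two sides at PBE0-D3(BJ)/def2-TZVP//B3LYP-D3(BJ)/def2-SVP in the gas phase. Then the climb. The calculation gives a 12.2 kcal/mol barrier in enthalpy above the separated molecules at PBE0-D3(BJ)/def2-TZVP//B3LYP-D3(BJ)/def2-SVP in the gas phase. The blind forecast of 24.0 kcal/mol for the barrier in enthalpy above the separated molecules at PBE0-D3(BJ)/def2-TZVP//B3LYP-D3(BJ)/def2-SVP in the gas phase lies 11.8 kcal/mol over the calculated value.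

I commit to those energies and move to the geometry. Where are the new bonds at the saddle point? The optimised structure has a C7-C3 distance of 1.97 Å at the transition state. The forecast of 2.05 Å for C7-C3 is 0.08 Å longer than the calculated value and counts as a hit. For the ring oxygen, the computed contact is a C5-O2 distance of 2.44 Å. The forecast of 2.55 Å for C5-O2 is 0.11 Å longer than the calculated value and counts as a hit. The finished ring holds a C7-C3 distance of 1.53 Å at the product end of the path and a C5-O2 distance of 1.40 Å.

Distance alone leaves the electrons open. I want the charges and the bond orders. Bond orders are Wiberg bond orders in the IAO basis and charges are IAO charges, at B3LYP-D3(BJ)/def2-SVP. Charge moves between the partners: partner B has given up 0.40 e of charge at the transition state, and partner A has taken up 0.40 e of charge at the transition state. C7 carries 0.00 e on C7 at the reactant end of the path and then 0.09 e on C7 at the transition state. C3 has 0.43 e on C3 at the reactant end of the path and then 0.30 e on C3 at the transition state. O2 has -0.26 e on O2 at the reactant end of the path and then -0.45 e on O2 at the transition state. C5 has 0.38 e on C5 at the reactant end of the path and then 0.48 e on C5 at the transition state.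

Now the bonds themselves. The saddle point has a bond order of 0.41 for C7-C3 and a bond order of 0.10 for C5-O2. In the ketene units I read a bond order of 1.23 for C7-C5 and a bond order of 1.65 for C3-O2. As for the sequence, along the path C7-C3 changes before C5-O2. The path has a single stage.

How far along are the forming bonds? C7-C3 stands at 43% of its change in bond order at the transition state, and C5-O2 stands at 10% of its change in bond order. On average the two forming bonds stand at 26% of their change in bond order. I also note a synchronicity of 0.36 at the transition state.

My last question is where the saddle point stands on the path. The blind forecast that the transition state would be early holds: the transition state is early.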